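Straight from the drawing: `COC(=O)CC[C@:8]1([Cl:5])[N:4]=[N:3]1>>COC(=O)CC[C:8][Cl:5].[N:4]#[N:3]`. The carbon C8 carries Cl5 and a chain of two methylene groups ending in a methyl ester, and N3 and N4 are its other two neighbours. The step drawn here, read from left to right, is a loss of dinitrogen from a diazirine to a carbene.

Left side: one neutral molecule, `COC(=O)CC[C:8]1([Cl:5])[N:4]=[N:3]1`, built around a three-membered ring of one carbon and two nitrogen atoms. Inside that ring N4 and N3 share a double bond, and neither nitrogen bears a substituent or a hydrogen. Right side: two neutral molecules, `COC(=O)CC[C:8][Cl:5]` and `[N:4]#[N:3]`. C8-N4 and C8-N3 both break, and the ring is gone with them. N4-N3 rises to a triple bond, and that pair stands free as dinitrogen. The product side holds no bond between atoms that were unbonded in the reactant. All the carbons, both oxygens and Cl5 end up in the carbene, whose C8 is bonded to Cl5 and the adjacent methylene carbon. Each nitrogen has two neighbours in the reactant and one in dinitrogen, and C8 has four neighbours in the reactant and two in the carbene.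

Reaction energies are differences between the separate, relaxed molecules of the two sides; one set of geometries, optimised at B3LYP-D3(BJ)/def2-SVP, serves both levels; electronic energies in the gas phase are used throughout. This step's reaction energy reads 10.7 kcal/mol at M06-2X/def2-TZVP and 8.2 kcal/mol at ωB97M-V/def2-TZVP, a shift of -2.5 kcal/mol. Within the class, over 107 counted steps, the median shift is -2.6 kcal/mol and eight of ten fall between -2.9 kcal/mol and -1.8 kcal/mol; among those counted, this step lies inside that span. With a further step of this class in hand, the reaction energy at ωB97M-V/def2-TZVP is estimated as the one at M06-2X/def2-TZVP less 2.6 kcal/mol; 0.8 kcal/mol is the margin, that span's farthest reach from its median; what the margin covers is the shift's spread among the counted steps, not the error of either level. For this step the rule yields 10.7 kcal/mol less 2.6 kcal/mol, that is 8.1 kcal/mol, against 8.2 kcal/mol at ωB97M-V/def2-TZVP; the difference, 0.1 kcal/mol, is inside the margin.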